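The forecaster could see the structures, the bonds that change, the level of theory and the medium; it saw no number of the calculation. The reactant `C[C:6]1=[C:5](N)[NH:8][C:7]1=O` is a four-membered ring of C5, C6, C7 and N8. C7 carries the carbonyl oxygen, C6 carries the methyl group, and C5 carries the amino group. N8 bears one hydrogen and links C5 to C7. C5 and C6 are joined by a double bond. In this step C7-C6 and N8-C5 break, and the ring falls into two molecules. C5 and C6 stay joined in `C[C:6]#[C:5]N`, where the bond between them is drawn as a triple bond. C7 and N8 stay joined in `[NH:8]=[C:7]=O`, where the bond between them is drawn as a double bond. The methyl group stays on C6, the amino group stays on C5, and the hydrogen stays on N8. At the transition state the reacting atoms form a ring of four atoms.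

The forecaster reasoned that a fully synchronous four-center cycloreversion would be electronically disfavored. It expected an asynchronous route with one bond running ahead. It reasoned that the substituents would decide which bond this should be. The amino group should stabilize positive character on C5 as N8-C5 lengthens. The departing N8 should carry negative character that the adjacent carbonyl would delocalize. Breaking C7-C6 first would put charge on C6, and the forecaster thought that the methyl group could do nothing to stabilize it. The forecaster concluded that N8-C5 would be the more advanced bond at the transition state. C7-C6 should be the less stretched of the two.

The forecaster argued that the step would give up two sigma bonds for pi bonds, and it expected the reaction to be uphill. The push-pull stabilization of the asynchronous path should bring the barrier somewhat below that of a bare cycloreversion. The forecaster pictured one bond mostly gone and the other beginning to break, and it judged that such a transition state in an uphill reaction would be central.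

How far do the two ring bonds stretch? The calculation pairs a C7-C6 distance of 1.47 Å at the reactant end of the path with a C7-C6 distance of 1.60 Å at the transition state. The forecast of 1.80 Å for C7-C6 came out 0.20 Å too long. For the other ring bond, the optimised structures have an N8-C5 distance of 1.43 Å at the reactant end of the path and an N8-C5 distance of 2.36 Å at the transition state. The forecast of 2.15 Å for N8-C5 came out 0.21 Å too short.

The height of the step comes next. What follows is electronic energy at M06-2X/def2-TZVP on geometries from B3LYP-D3(BJ)/def2-SVP in the gas phase wherever nothing else is named, with each barrier counted from the minimum at the reactant end of the path. For the passage through this saddle point, the computed energies give a barrier of 44.9 kcal/mol in electronic energy above the minimum at the reactant end of the path at M06-2X/def2-TZVP//B3LYP-D3(BJ)/def2-SVP in the gas phase. The blind forecast of 38.0 kcal/mol for the barrier in electronic energy above the minimum at the reactant end of the path at M06-2X/def2-TZVP//B3LYP-D3(BJ)/def2-SVP in the gas phase came out 6.9 kcal/mol too low. The step as a whole carries a 13.5 kcal/mol reaction energy in electronic energy between the minima at the two ends of the path at M06-2X/def2-TZVP//B3LYP-D3(BJ)/def2-SVP in the gas phase.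

The look of the transition state is the last question. By bond order is meant the Wiberg bond order in the IAO basis, by charge the IAO charge, at B3LYP-D3(BJ)/def2-SVP. The two ring bonds that break show a C7-C6 bond order of 0.77 at the transition state and an N8-C5 bond order of 0.18. The two ring bonds that remain show an N8-C7 bond order of 1.52 and a C5-C6 bond order of 1.94. C7-C6 stands at 28% of its change in bond order, and N8-C5 stands at 83% of its change in bond order. At the transition state, N8-C5 is further along than C7-C6. The pair of breaking bonds has a synchronicity of 0.50 at the transition state. The two breaking bonds have made 55% of their change in bond order on average at the transition state. The blind forecast that the transition state would be central holds: the saddle point is central.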